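The forecaster could see the drawn structures, the list of bonds that change, the level and the medium. It could see no energy, no length and no bond order. The reactant is `C/[CH:1]=[N:7]\[C:3](=O)/[C:4](C)=[N:8]\[H]`, and it falls apart into `C[C:4]#[N:8]` and `C[CH2:1][N:7]=[C:3]=O`.

What must happen can be read from the drawing. H8 sits on the imine nitrogen N8. The chain runs from N8 through C4, C3 and N7 to C1. In the products the former H8 is bonded to C1, and the link between C3 and C4 is gone. With H8 counted in, the reacting atoms close a ring of six at the transition state.

How did the forecaster arrive at a barrier? It reasoned that cutting a sigma bond between two unsaturated carbons inside such a ring would be costly. It expected the passage of a hydrogen from nitrogen to carbon to add to that cost. It thought that the stability of the nitrile and of the isocyanate would take a small amount off again.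

How did it picture the geometry? The forecaster expected the hydrogen to be roughly midway between N8 and C1, with its new bond to carbon somewhat stretched against a normal one. It reasoned that the carbon-carbon bond would be well elongated but still partly intact, since it thought that this cleavage should trail the hydrogen motion slightly. The forecaster concluded that neither reactant nor product character would prevail, and that the transition state should be central.

Now the calculation, beginning with the hydrogen. At the start the optimised path has N8-H8 at 1.03 Å at the reactant end of the path. The saddle point then shows N8-H8 at 1.27 Å at the transition state and C1-H8 at 1.34 Å. For the new bond to carbon, the forecast of 1.45 Å for C1-H8 came out 0.11 Å too long, which counts as a hit.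

The next question is the carbon-carbon bond. It begins with C3-C4 at 1.52 Å at the reactant end of the path, and the saddle point has C3-C4 at 1.98 Å at the transition state. The forecast of 2.05 Å for C3-C4 came out 0.07 Å too long, which counts as a hit.

What moves at the saddle point? The structure has a single imaginary frequency of 1149i cm-1. Within that mode, C1-H8 makes up 51% of the stretching of the three forming and breaking bonds in the imaginary mode, and N8-H8 makes up 45% of the stretching of the three forming and breaking bonds in the imaginary mode. By contrast, C3-C4 makes up 4% of the stretching of the three forming and breaking bonds in the imaginary mode.

How high is the climb? A word on conventions: the level is ωB97M-V/def2-TZVP//B3LYP-D3(BJ)/def2-SVP in the gas phase and the energies are given in electronic energy, unless something else is named; a barrier is counted from the minimum at the reactant end of the path. The step has a barrier of 41.4 kcal/mol in electronic energy above the minimum at the reactant end of the path at ωB97M-V/def2-TZVP//B3LYP-D3(BJ)/def2-SVP in the gas phase. On this height, the blind forecast of 41.0 kcal/mol for the barrier in electronic energy above the minimum at the reactant end of the path at ωB97M-V/def2-TZVP//B3LYP-D3(BJ)/def2-SVP in the gas phase came out 0.4 kcal/mol too low, which counts as a hit. The fragmentation ends with a reaction energy in electronic energy between the minima at the two ends of the path at ωB97M-V/def2-TZVP//B3LYP-D3(BJ)/def2-SVP in the gas phase that comes to -11.8 kcal/mol.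

How far have the bonds come at the top? Here the charges are IAO charges and the bond orders are of Wiberg's kind, in the IAO basis, at B3LYP-D3(BJ)/def2-SVP. By that count C1-H8 stands at 44% of its change in bond order at the transition state, and N8-H8 stands at 45% of its change in bond order. For the carbon-carbon link, C3-C4 stands at 57% of its change in bond order. By this measure the cleavage runs ahead of the hydrogen motion, so the forecaster's guess that it would trail slightly does not hold. As a summary of the three, on average the three forming and breaking bonds stand at 49% of their change in bond order. The same analysis yields a synchronicity of 0.91 at the transition state, and along the path the bonds change in one stage. As to where the saddle point lies, the blind forecast that the transition state would be central holds: this is a central transition state.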